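Notes on one step, structures first: `C(C#C/C=C/C=C/C=C/[C@@H](CCC)O)#CCC[CH:5]=[O:8].O=[C:3]([OH:10])[C@@H]1CCC[N:4]1[C:11]1=[CH:7]COCC1>>C1/[C:11](=[N+:4]2/CCC[C@H]2[C:3]([O-:10])=O)[C@@H:7](COC1)[C@H:5]([OH:8])CCC#CC#C/C=C/C=C/C=C/[C@@H](CCC)O`. As drawn, the step is an addition of a proline enamine to an aldehyde.

The forecaster pictured a compact cyclic transition state in which the nucleophilic carbon C7 would attack C5 and the acid would deliver H10 to O8. As drawn, the substrate has C5 double-bonded to O8, and the pyranone proline enamine has C7 double-bonded to C11, with N4 on C11 and H10 on O10. The drawn product has the new bond C5-C7, the former H10 on O8, C5-O8 and C7-C11 as single bonds, C11 double-bonded to N4, a positive charge on N4 and a negative charge on O10.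

The forecaster reasoned that charge separation would be the main cost of the step. It assumed that attraction between the acid and the aldehyde oxygen would not count toward the barrier. The aldehyde chain should be simple, and its distant polyene and diyne portions should play no direct role. The forecaster thought that the ring oxygen would pull through the methylene beside C7 and slightly reduce the nucleophilicity of C7. The forecaster judged these points together and fixed a figure for the barrier.

For the geometry, the forecaster expected a fairly late transition state for the carbon-carbon bond because the charged product should be uphill. It argued that C5-C7 should be clearly longer than a finished single bond and well short of a van der Waals contact. The forecaster reasoned that the developing alkoxide should be strongly basic. H10 should therefore have moved substantially, with H10-O10 stretched beyond a normal hydroxyl length. The proton should be roughly shared and somewhat closer to the carboxyl oxygen.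

Now the calculation. Both geometries and energies were computed with OrbMol v2, which is a neural network potential. One note on the energies: the zero is the complex of both partners, in gas-phase electronic energy, if nothing else is said.

How high is the step? The calculation arrives at a barrier of 10.7 kcal/mol. The blind guess of 12.0 kcal/mol for the barrier lies 1.3 kcal/mol over the calculated value. For the step as a whole there is a reaction energy of -1.8 kcal/mol between the minima at either end. At this level and from this zero, the guess that the charged product would be uphill does not hold. A single starting conformer underlies the barrier.

Next question: how long is C5-C7? The product shows C5-C7 at 1.58 Å in the path's last minimum, and the saddle point shows C5-C7 of length 1.94 Å at the saddle. The forecast of 1.95 Å for C5-C7 is 0.01 Å longer than the calculated value.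

The bond orders are Wiberg values, computed with GFN2-xTB. Around C7 and C11 the saddle point carries a C5-C7 bond order of 0.47 in the transition structure, a C11-C7 bond order of 1.31 and an N4-C11 bond order of 1.39. The aldehyde group there has a C5-O8 bond order of 1.40, and the acid group has an O10-C3 bond order of 1.25. For H10 itself the same picture gives an O8-H10 bond order of 0.20 and an H10-O10 bond order of 0.63.

Last come the lengths around H10. In the product the former H10 is bonded to O8, with O8-H10 at 0.99 Å in the path's last minimum. In the reactant H10 is bonded to O10, with H10-O10 at 0.98 Å at the reactant end. H10-O10 at the saddle, 1.06 Å, is shorter than O8-H10, 1.43 Å. The blind guess of 1.15 Å for H10-O10 in the transition structure is 0.09 Å longer than the calculated value. The potential imitates ωB97M-V/def2-TZVPD. The energy of the saddle point was lowered by three tenths of a kcal/mol, a correction fitted to DFT on similar steps.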